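I start from the drawing: `Br[C:3]([CH:5]=[CH2:1])=[CH2:9].COC(=O)OC[CH:2]=[O:8]>>COC(=O)OC[C@@H:2]1[CH2:9][C:3](Br)=[CH:5][CH2:1][O:8]1`. The forecaster thought the polarized aldehyde carbonyl would be a sluggish partner for an ordinary diene without acid.

The step drawn here, read from left to right, is a hetero-Diels-Alder reaction of a diene with a heterodienophile.

Partner A is `[CH2:1]=[CH:5][C:3](=[CH2:9])Br`, which bears C1, C3, C5 and C9, and partner B is `COC(=O)OC[CH:2]=[O:8]`, which bears C2 and O8. I read the labels one at a time and keep them fixed from here on. C9 and C1 are the two ends of the four-carbon chain of partner A. C3 bears the bromine. C5 carries a hydrogen. C2 is the aldehyde carbon and O8 is its oxygen. A methylene on C2 leads to the carbonate group. Two bonds form: C9-C2 and C1-O8. The product has a ring of six atoms: C2, C9, C3, C5, C1 and O8. In that ring C3-C5 rises to a double bond. C9-C3 and C5-C1 each drop to a single bond. C2-O8 drops to a single bond as well. I commit to that bookkeeping and move on.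

No number yet. I go back to the forecaster's reasoning. The forecaster reasoned that C9 would act as the nucleophile toward the electrophilic carbon C2. It expected C9-C2 to be the shorter forming bond at the transition state. It reasoned that C1-O8 should stay clearly longer. The forecaster judged that the bromine on C3 would have a modest net effect on the barrier. It thought the carbonate group would make C2 somewhat more electrophilic and lower the barrier a little. The forecaster concluded that the lack of a catalyst should keep the barrier up. The forecaster pictured a central transition state.

I leave the forecast as it stands and open the calculation. I take the energy first. Unless something else is named, barriers are counted from the separated molecules and given in electronic energy with zero-point energy, in the gas phase, at ωB97M-V/def2-TZVP//B3LYP-D3(BJ)/def2-SVP. With the saddle point and the minima on both sides kept as optimised at B3LYP-D3(BJ)/def2-SVP, the barrier in electronic energy with zero-point energy above the separated molecules in the gas phase comes to 18.5 kcal/mol at B3LYP-D3(BJ)/def2-SVP, 17.5 kcal/mol at B3LYP-D3(BJ)/6-31G(d), 24.3 kcal/mol at M06-2X/def2-TZVP, 22.1 kcal/mol at ωB97X-D/def2-SVP and 24.3 kcal/mol at ωB97M-V/def2-TZVP. The blind forecast of 26.0 kcal/mol for the barrier in electronic energy with zero-point energy above the separated molecules at ωB97M-V/def2-TZVP//B3LYP-D3(BJ)/def2-SVP in the gas phase lies 1.7 kcal/mol over the calculated value and counts as a hit.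

Next I want the far end of the path. The step closes with a reaction energy that comes to -23.9 kcal/mol in electronic energy with zero-point energy between the separate, relaxed molecules of the two sides at ωB97M-V/def2-TZVP//B3LYP-D3(BJ)/def2-SVP in the gas phase. The path has a single stage.

What does the climb cost each molecule? The electronic distortion energy of partner A at B3LYP-D3(BJ)/def2-SVP in the gas phase, 25.1 kcal/mol, is larger than that of partner B, 14.5 kcal/mol. Against that stands an electronic interaction energy of -23.0 kcal/mol between the two distorted partners at the transition state at B3LYP-D3(BJ)/def2-SVP in the gas phase. Orbitals come next. The gap from the HOMO of partner A to the LUMO of partner B at B3LYP-D3(BJ)/def2-SVP, 5.7 eV, is smaller than the gap from the HOMO of partner B to the LUMO of partner A at B3LYP-D3(BJ)/def2-SVP, 6.0 eV.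

Now I move to the geometry of the saddle point. The carbon end has C9-C2 measuring 2.04 Å at the transition state. The forecast of 2.08 Å for C9-C2 is 0.04 Å longer than the calculated value and counts as a hit. The oxygen end comes in with C1-O8 measuring 2.06 Å. The forecast of 2.28 Å for C1-O8 is 0.22 Å longer than the calculated value.

That leaves the look of the transition state. I need one yardstick for it. By bond order is meant the Wiberg bond order in the IAO basis, by charge the IAO charge, at B3LYP-D3(BJ)/def2-SVP. Along the diene carbons I read C3-C5 with a bond order of 1.38 at the transition state, C9-C3 with a bond order of 1.40 and C5-C1 with a bond order of 1.50. The carbonyl stands at C2-O8 with a bond order of 1.45. The forming bonds show C9-C2 with a bond order of 0.46 and C1-O8 with a bond order of 0.34. Now the charge across the pair: partner A has given up 0.19 e of charge at the transition state, and partner B has taken up 0.19 e of charge at the transition state. Then the progress of each forming bond. C9-C2 has covered 47% of the way to its product bond order at the transition state, and C1-O8 has covered 34% of the way to its product bond order. On average the two forming bonds stand at 41% of their change in bond order. The blind forecast that the transition state would be central holds: this is a central transition state.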